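Which bonds have to be made and broken in `C1C[C:8]([CH3:7])=[C:5]([N-:9][N+:1]#[C:3]C2OCCO2)C1>>C1C[C:8](=[CH2:7])/[C:5](=[N:9]\[N:1]=[CH:3]\C2OCCO2)C1`, and how high is the barrier of this step?

H7-C3 has to be made and H7-C7 has to be broken. As drawn, from left to right, this step is a [1,6] shift of hydrogen from a methyl group, cis to the dipole on the far carbon of the vinyl group, to the nitrile carbon of an N-vinyl nitrile imine, giving an azine. This shift is one of two rival steps of this nitrile imine, and this calculation does not show it to beat the other, ring closure to a 4H-pyrazole.

The reactant is built on a five-membered carbocycle whose ring double bond joins C5 and C8. C8 carries the methyl carbon C7, with H7 among its three hydrogens. C5 carries N9, which has a formal negative charge. N9 is bonded to N1, which has a formal positive charge and a triple bond to C3. C3 bears no hydrogen in the reactant, and its one substituent is a five-membered ring with two oxygen atoms, attached through the carbon that lies between them. The product has no formal charges. In it C7 is a methylene end: C7-C8 rises to a double bond, and C8-C5 drops to a single bond. C5-N9 rises to a double bond. N1-C3 is drawn double in the product, and C3 carries the former H7.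

The geometries are those optimised in the gas phase, and a solvent model enters by single-point energies on them; barriers are told in electronic energy, at B3LYP-D3(BJ)/def2-SVP; each barrier stands above the reactant at its lowest located minimum. For this step a barrier of 27.0 kcal/mol in the gas phase stands beside one of 26.4 kcal/mol in a conductor-like polarizable continuum model of toluene; the shift with the change of medium is -0.6 kcal/mol. Across the 99 steps counted in this class, eight of ten shifts lie from -0.5 kcal/mol to -0.1 kcal/mol, around a median of -0.3 kcal/mol; this step is one of the counted; it lies below that span. Turning to a further step of this class, the estimate of the barrier in the conductor-like model of toluene is the value in the gas phase less 0.3 kcal/mol; the margin that goes with the estimate is 0.2 kcal/mol, the span's greatest distance from the median; the margin speaks of the shift alone and leaves open whether the continuum model is right; more than half of the median shift is margin here (0.2 kcal/mol of 0.3 kcal/mol): the direction carries to a further step, the size much less so. This step's barrier by the rule is 27.0 kcal/mol less 0.3 kcal/mol, which is 26.7 kcal/mol; in the conductor-like model of toluene the calculation finds 26.4 kcal/mol; the gap, 0.3 kcal/mol, lies outside the margin; had nothing been taken off, 0.6 kcal/mol would lie between the two.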